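A: In `C[CH:1]([CH:4]=O)[C:6](C)=[C:3]=O`, what does it take to hand the formyl carbon C4 from C1 over to the ketene carbon C3?

B: Read me the connections before anything else.

A: C1 carries a methyl group, a hydrogen and the formyl group whose carbon is C4. C1 is bonded to C6. C6 carries a methyl group and is doubly bonded to C3, which is itself doubly bonded to oxygen.

B: And the product?

A: `C/[CH:1]=[C:6](/C)[C:3](=O)[CH:4]=O`. There C4 sits on C3, so the aldehyde and the new ketone stand side by side. C4-C1 breaks. C3-C4 forms. C3-C6 drops to a single bond. C6-C1 rises to a double bond.

B: So the formyl group shifts between the two neighbours of C6. Which atoms make up the ring at the saddle point?

A: C1, C6, C3 and C4, a ring of four atoms.

B: Then the geometry. How long are the two bonds to C4 there?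

A: The calculation gives 1.95 Å for C4-C1 and 1.87 Å for C3-C4 at the transition state.

B: Lengths alone say nothing about shares. What is your measure for how far each bond has changed?

A: A convention: by bond order is meant the Wiberg bond order in the IAO basis, by charge the IAO charge, at B3LYP-D3(BJ)/def2-SVP on the data set's geometries. On that measure the calculation finds that C4-C1 has made 48% of its change in bond order at the transition state, and C3-C4 has made 52% of its change in bond order.

B: Is either of the two further along?

A: The calculation says that at the transition state, C3-C4 and C4-C1 are about equally far along.

B: What about the two bonds of the carbon backbone that hold the ring closed?

A: The calculation gives a bond order of 1.14 for C3-C6 at the transition state and a bond order of 1.22 for C6-C1.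

B: Does the saddle point look like one side or the other?

A: By the bond orders, this is a central transition state.

B: C4 hangs between two carbons. How is the charge spread over these three atoms?

A: The calculation puts 0.18 e on C4 at the transition state, 0.32 e on C3 and -0.18 e on C1.

B: Now the energies. Under which convention do you quote them?

A: This one: unless something else is named, an energy here is an electronic energy at B3LYP-D3/TZVP in the gas phase, and a barrier is counted from the reactant as the data set optimised it on its own. The saddle point and the energies, at B3LYP-D3/TZVP, come from the RGD1 data set, which assigned the saddle point to this reaction with a trained classifier and reports no path followed from it at a DFT level; ours, on the data set's geometries, are the bond orders and charges, at B3LYP-D3(BJ)/def2-SVP. The data set lists this step in the opposite direction: the side told here as the reactant is the one that it lists as the product, and the barrier told here is counted from the data set's own energies of the saddle point and of that side.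

B: How high is the barrier for this shift?

A: The calculation gives a 63.3 kcal/mol barrier in electronic energy at B3LYP-D3/TZVP in the gas phase (above the reactant as the data set optimised it on its own).

B: One side holds a ketene and an aldehyde, the other an enone next to an aldehyde. How do the two sides compare?

A: The calculation gives a reaction energy of -0.4 kcal/mol in electronic energy at B3LYP-D3/TZVP in the gas phase (between the molecules of the two sides, each as the data set optimised it on its own).

B: And the way back?

A: For that direction the calculation gives a reverse barrier of 63.7 kcal/mol in electronic energy at B3LYP-D3/TZVP in the gas phase (above the product as the data set optimised it on its own).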